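In the diene `Br[C:8]([CH:4]=[CH2:3])=[CH2:1]` a bromine atom sits on C8, one of the two inner carbons of the four-carbon chain. The other inner carbon, C4, carries a hydrogen, and the two ends, C1 and C3, are unsubstituted methylene carbons. C1 is thus bonded directly to the carbon that bears the bromine, while C3 has C4 as its neighbour. The double bonds of the diene run from C8 to C1 and from C4 to C3, and a single bond links C4 to C8.

The alkene `COC(=O)[C:5](Cl)=[CH2:6]` has both of its substituents on one carbon. C5 bears a chlorine atom and a methyl ester group, attached through the carbonyl carbon of the ester, and C6, the other carbon of the double bond, is an unsubstituted methylene.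

The reaction as a whole is `Br[C:8]([CH:4]=[CH2:3])=[CH2:1].COC(=O)[C:5](Cl)=[CH2:6]>>COC(=O)[C@:5]1(Cl)[CH2:3][CH:4]=[C:8](Br)[CH2:1][CH2:6]1`. In this step C3-C5 forms as a new bond and C1-C6 forms as a new bond, so the alkene is joined to both ends of the diene. C4-C8 rises to a double bond. C3-C4 drops to a single bond, C8-C1 drops to a single bond, and C5-C6 drops to a single bond. Both halogens and the ester group remain on the carbons that carried them.

The product `COC(=O)[C@:5]1(Cl)[CH2:3][CH:4]=[C:8](Br)[CH2:1][CH2:6]1` is a cyclohexene, and its six-membered ring runs through C5, C3, C4, C8, C1 and C6. The ring double bond joins C4 and C8, with the bromine on C8 and the hydrogen on C4. C3, C1 and C6 are now ring methylene carbons. C5 is a ring carbon bearing the chlorine and the ester group, and it is drawn as a stereocentre. C5 and C8 stand opposite each other on the ring, three bonds apart in either direction.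

A card of this reaction's class is counted over 38 reactions that we have computed ourselves, each with a path that joins its two ends; each is, as drawn, a Diels-Alder reaction; all of them are computed here along the path that puts the dienophile's carbonyl, cyano or nitro group exo (away from the diene's inner carbons) and places the carbon that bears it 1,4 to the diene's substituted carbon on the new ring, and pair a 2-substituted open-chain diene with a 1,1-disubstituted alkene. A barrier counts from the separated molecules; all energies are electronic, at ωB97M-V/def2-TZVP//B3LYP-D3(BJ)/def2-SVP in the gas phase. The card's barriers have a median of 16.8 kcal/mol; eight of ten lie between 14.9 kcal/mol and 18.5 kcal/mol. How far such an estimate carries, the members show: left out in turn and given the median of the others, they are missed by 1.4 kcal/mol on the mean; for 82% of them the estimate lies within two kcal/mol. This reaction's own estimate, made without it, is 16.6 kcal/mol. The barrier from the calculation itself is 17.4 kcal/mol. Among the card's barriers this one lies inside the span that holds eight of ten. The estimate came out 0.8 kcal/mol too low, a miss smaller than the card's mean error of 1.4 kcal/mol. At the saddle point, for C3-C5 the card's middle eight tenths run from 2.51 Å to 2.79 Å, the card's estimate is 2.62 Å, the calculated length 2.59 Å; for C1-C6 the card's middle eight tenths run from 1.99 Å to 2.09 Å, the card's estimate is 2.04 Å, the calculated length 2.03 Å. Judged by how far the bond changes have come, the transition state is early.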